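Two reactions, each drawn before a word is spent on it: the first reaction is `O[C:4](O)=[O:9].N[C:5](=O)[OH:3]>>N[C:5](=O)[O:9][C:4](O)(O)[OH:3]` and the second reaction is `[H]/N=[C:1]1\[C:7](=O)[NH:8][CH:12]1O>>[H]/[N:8]=[CH:12]/O.N=[C:1]=[C:7]=O`. They share no molecule. What has to be known of each before any energy is asked for? What goes in, which atoms are joined at the start, and which are joined at the end.

Take the first reaction. Two molecules go in. One is carbonic acid, `O[C:4](O)=[O:9]`: the carbon C4 bears two hydroxyl groups and is doubly bonded to the oxygen O9. The other is carbamic acid, `N[C:5](=O)[OH:3]`: the carbon C5 bears an amino group, a doubly bonded oxygen and the hydroxyl group whose oxygen is O3. What comes out is a single molecule, `N[C:5](=O)[O:9][C:4](O)(O)[OH:3]`. Which bonds have to change to get there? C4-O3 forms, and O9-C5 forms. C5-O3 breaks. C4-O9 drops to a single bond. In plain words, the hydroxyl group of O3 moves from C5 to C4, its hydrogen still drawn on it, and O9 takes the emptied place on C5. At the end C4 carries three hydroxyl groups and a single bond to O9, and O9 is the bridge between C4 and C5. The amino group and the doubly bonded oxygen on C5 are drawn alike on both sides. The reacting atoms C4, O9, C5 and O3 form a ring of four atoms at the transition state.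

What must be fixed before a barrier means anything? The method, the medium and the point from which the climb is counted. All barriers here stand at ωB97M-V/def2-TZVP on geometries from B3LYP-D3(BJ)/def2-SVP in the gas phase; the first reaction's barriers are counted from the separated molecules, the second's from the minimum at the reactant end of the path. And where do the terms beyond the electronic energy come from? The frequencies at B3LYP-D3(BJ)/def2-SVP give the zero-point and thermal terms; the temperature is 298.15 K. How high, then, is this barrier in each of the five kinds of energy? The first reaction's barrier in kcal/mol: electronic energy 54.1; with zero-point energy 54.1; enthalpy 53.1; free energy (harmonic, 1 atm) 66.9; free energy (low modes after Grimme, 1 M) 65.0.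

Now the second reaction. One molecule goes in, `[H]/N=[C:1]1\[C:7](=O)[NH:8][CH:12]1O`. It is a ring of four atoms: C1, C7, N8 and C12. C1 is doubly bonded to an imine nitrogen outside the ring. C7 is a carbonyl carbon. N8 carries a hydrogen, and C12 carries a hydrogen and a hydroxyl group. Which bonds have to change? C12-C1 breaks, and N8-C7 breaks. These two ring bonds share no atom, so the ring falls into two pieces of two ring atoms each. In one piece C7-C1 rises to a double bond. In the other C12-N8 rises to a double bond. What is there at the end? One product is `[H]/[N:8]=[CH:12]/O`, with the hydroxyl group still on C12 and the hydrogen still on N8. The other is `N=[C:1]=[C:7]=O`, a chain of nitrogen, C1, C7 and oxygen in which every link is drawn double. Here too the reacting atoms form a ring of four atoms at the transition state. How high is this barrier in the same five kinds of energy? For the second reaction, in kcal/mol: 68.1 in electronic energy, 64.5 with zero-point energy, 65.1 as an enthalpy, 63.7 as a free energy (harmonic, 1 atm), 63.9 as a free energy (low modes after Grimme, 1 M).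

Now the two side by side, read off the drawings alone. In both, four atoms do the reacting. In the first reaction they are two carbons and two oxygens; in the second reaction they are three carbons and a nitrogen. The first reaction joins two open-chain molecules into one, with two bonds formed and one broken. The second reaction opens a ring and ends with two molecules, with two bonds broken and none formed. A carbon with four single bonds to oxygen is new at the end of the first reaction; a chain of cumulated double bonds is new at the end of the second. The two differ in several things at once. Which points can be stated firmly? On the count of molecules and on hydrogen, the first reaction starts from two molecules, the second reaction from one; in neither is a hydrogen among the atoms whose bonds form or break.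

What does zero-point energy do to each barrier? In the calculation, adding zero-point energy moves the second reaction's barrier by -3.6 kcal/mol and the first reaction's by 0.0 kcal/mol: the second reaction's step is the lower by 3.6 kcal/mol. Which step from one kind of energy to the next is the one to watch in each reaction? By the computed numbers, the step that moves the barrier most is the entropy term in the first reaction (+13.8 kcal/mol) and zero-point energy in the second (-3.6 kcal/mol). What happens between enthalpy and free energy? From enthalpy to free energy (harmonic, 1 atm) the first reaction's barrier shifts by +13.8 kcal/mol and the second reaction's by -1.4 kcal/mol; 15.2 kcal/mol lies between the two steps, and the higher one is the first reaction's. The fifth kind of energy is referred to another standard state, and what does that change bring? Moving the standard state from 1 atm to 1 M lowers the free-energy barrier by 1.9 kcal/mol at 298.15 K (RT ln 24.46) where two molecules become one saddle point, as in the first reaction, and leaves it as it is where one species goes in, as in the second reaction. Where do the two barriers stand relative to each other at the two ends of the ladder? The calculation finds that the second reaction's barrier is the higher by 14.0 kcal/mol in electronic energy and the lower by 1.1 kcal/mol in free energy (low modes after Grimme, 1 M): the two have changed places. Is this pair alone, or do other pairs behave alike? The step from enthalpy to free energy is the higher for the reaction from two molecules, as in 100 of 100 pairs of this kind. At the saddle point the two partners are one structure: what were free motions of two whole molecules are vibrations of one; that costs entropy, and so free energy at 298.15 K.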